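We begin at the reactant end of the path, before any bond has started to change. Read from left to right, the whole change is `CC[C@@]1(C)C[C@:8]2(C)[N:1]=[CH:4][C@H:3]1[N:2]=[N:6]2>>CC[C@@]1(C)C[C:8](C)=[N:1][CH:4]=[CH:3]1.[N:2]#[N:6]`. As drawn, from left to right, this step is a retro-Diels-Alder loss of dinitrogen from the bicyclic adduct of an azine and an alkene.

At this end of the path there is one bicyclic molecule, with C8 and C3 as its two bridgehead atoms. Three bridges of two atoms each link them. One bridge is N1 and C4, joined by a carbon-nitrogen double bond. The second is N6 and N2, joined by a nitrogen-nitrogen double bond. The third is a pair of carbons: a methylene carbon bonded to C8 and a quaternary carbon bonded to C3. Each pair of bridges closes a ring of six atoms, and the ring through C8, N1, C4, C3, N2 and N6 holds the six labelled atoms.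

The substitution at these atoms can be read directly from the drawing. C8 carries a methyl group, and its other neighbours are N1, N6 and the methylene carbon, so it bears no hydrogen. C3 carries one hydrogen, and its other neighbours are C4, N2 and the quaternary carbon, which bears a methyl group and an ethyl group. C4 carries one hydrogen, and the three nitrogen atoms carry no substituent. The two ends of the nitrogen-nitrogen bridge therefore differ as drawn: N6 is attached to a carbon without hydrogen, and N2 to a carbon with one.

Two bonds break in this step: C8-N6 breaks and N2-C3 breaks. No pair of previously unbonded atoms becomes bonded. N6 and N2 leave as dinitrogen, and N6-N2 rises to a triple bond. In the ring left behind, C8-N1 rises to a double bond, C3-C4 rises to a double bond, and C4-N1 drops to a single bond. The organic product is a single ring of six atoms: C8, N1, C4, C3, the quaternary carbon and the methylene carbon. C8 keeps its methyl group, C3 and C4 keep their hydrogens, and the quaternary carbon keeps its methyl and ethyl groups. C8 and C3 carry stereo marks in the drawn reactant and none in the product, whereas the quaternary carbon carries one on both sides.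

How far a bond has come means the share that it has made of its change in Wiberg bond order between the path's two ends; energies are electronic, at B3LYP-D3(BJ)/def2-SVP, in the gas phase, counted from the minimum at the reactant end of the path. This step's barrier is 7.8 kcal/mol and its reaction energy -34.8 kcal/mol. At the saddle point C8-N6 measures 1.83 Å (bond order 0.55) and N2-C3 measures 1.84 Å (bond order 0.57). There the two breaking bonds have come 40% of their way on the mean; in its class, 376 steps computed alike, the median is 39% and eight of ten lie between 36% and 42%: this step lies inside that span. Of these steps the half with a reaction energy of -35.3 kcal/mol or under has its saddle points at a median of 38%, the other half at 39%: within a point of each other: in this class the two halves do not part; this step is of the less downhill half. Three classes computed alike, in the order of their median reaction energies, each with that median and with the median of how far the bonds have come at its saddle points: this step's class, 376 steps: -35.3 kcal/mol, 39%; a 1,3-dipolar cycloaddition of a nitrile oxide to an alkene, 1,493 steps: -34.6 kcal/mol, 26%; an addition of a carboxylic acid to a carbodiimide over a ring of six, giving the O-acylisourea, 47 steps: -5.9 kcal/mol, 48%. A next step of this step's class has 3 points to allow for around the class's median: eight of ten or more of its steps keep within that. At the more reliable ωB97M-V/def2-TZVP the median reaction energy for the 1,3-dipolar cycloaddition of a nitrile oxide to an alkene would be about -45 kcal/mol in place of -34.6 kcal/mol.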